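Which bonds have to be made and broken in `CC(=O)[N:2]=[S@@:5](C1OCCO1)[CH2:4][C:6](C)=[CH2:8]>>CC(=O)[N:2]([CH2:8][C:6](C)=[CH2:4])[S:5]C1OCCO1`? Read the labels on both sides and you find them: C8-N2 forms and C4-S5 breaks. Now look at what carries them. On the left, S5 holds three groups: N2 by a drawn double bond, the methylene carbon C4, and the ring carbon that sits between the two oxygens of a five-membered ring. N2 carries an acetyl group. From C4 the chain runs to C6, which bears a methyl group and is double-bonded to the terminal carbon C8. On the right, C8 has become the attachment point to nitrogen. C6-C4 rises to a double bond and C8-C6 drops to a single bond. N2 and S5 stay joined, now by a single bond as drawn, and the acetyl group stays on N2.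

The step drawn here, read from left to right, is a [2,3] rearrangement of an allyl sulfilimine to an N-allyl sulfenamide.

The saddle point and the minima on both sides were optimised at B3LYP-D3(BJ)/def2-SVP, in gas phase, and every other level you meet here is a single point on that set of structures. Two questions are open. How high is the barrier on the way from left to right? And how far does that number differ from level to level?

For the energies, unless something else is named, barriers are counted from the reactant at its lowest located minimum and given in electronic energy, in the gas phase, at B3LYP-D3(BJ)/def2-SVP. So what does this step cost? The step faces a barrier that comes to 13.3 kcal/mol in electronic energy above the reactant at its lowest located minimum at B3LYP-D3(BJ)/def2-SVP in the gas phase. Now change the basis set alone. That single point yields a barrier that comes to 14.6 kcal/mol in electronic energy above the reactant at its lowest located minimum at B3LYP-D3(BJ)/6-31G(d)//B3LYP-D3(BJ)/def2-SVP in the gas phase. Keep that basis set and take another functional, and you read a barrier that comes to 19.2 kcal/mol in electronic energy above the reactant at its lowest located minimum at M06-2X/6-31G(d)//B3LYP-D3(BJ)/def2-SVP in the gas phase. Finally, change functional and basis set at once. This single point yields a barrier that comes to 20.4 kcal/mol in electronic energy above the reactant at its lowest located minimum at PBE0-D3(BJ)/def2-TZVP//B3LYP-D3(BJ)/def2-SVP in the gas phase.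

What about the far end of the path, the sulfenamide `C=C(C)CN(SC1OCCO1)C(C)=O`? The step has a -30.3 kcal/mol reaction energy in electronic energy between the reactant and the product, each at its lowest located minimum at B3LYP-D3(BJ)/def2-SVP in the gas phase. With the basis set changed, you read a -28.7 kcal/mol reaction energy in electronic energy between the reactant and the product, each at its lowest located minimum at B3LYP-D3(BJ)/6-31G(d)//B3LYP-D3(BJ)/def2-SVP in the gas phase. The next single point gives a -32.2 kcal/mol reaction energy in electronic energy between the reactant and the product, each at its lowest located minimum at M06-2X/6-31G(d)//B3LYP-D3(BJ)/def2-SVP in the gas phase. The final one gives a -23.2 kcal/mol reaction energy in electronic energy between the reactant and the product, each at its lowest located minimum at PBE0-D3(BJ)/def2-TZVP//B3LYP-D3(BJ)/def2-SVP in the gas phase.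

Now return to the barrier. How far is each single point from the level of the optimisation? Take them in the same order. For the change of basis set, from B3LYP-D3(BJ)/def2-SVP to B3LYP-D3(BJ)/6-31G(d)//B3LYP-D3(BJ)/def2-SVP the barrier, counted from the reactant at its lowest located minimum, rises by 1.3 kcal/mol; both barriers are in electronic energy in the gas phase. For the second single point, from B3LYP-D3(BJ)/def2-SVP to M06-2X/6-31G(d)//B3LYP-D3(BJ)/def2-SVP the barrier, counted from the reactant at its lowest located minimum, rises by 5.9 kcal/mol; both barriers are in electronic energy in the gas phase. And for the third, from B3LYP-D3(BJ)/def2-SVP to PBE0-D3(BJ)/def2-TZVP//B3LYP-D3(BJ)/def2-SVP the barrier, counted from the reactant at its lowest located minimum, rises by 7.1 kcal/mol; both barriers are in electronic energy in the gas phase.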